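At the reactant end of the path the two molecules stand apart, each with its bonds as drawn in `CC/[CH:5]=[N+:1](/C)[O-:4]` and `COC(=O)[CH:8]=[CH2:6]`. The step under discussion is `CC/[CH:5]=[N+:1](/C)[O-:4].COC(=O)[CH:8]=[CH2:6]>>CC[C@H:5]1[N:1](C)[O:4][CH2:6][C@H:8]1C(=O)OC`. As drawn, from left to right, this step is a 1,3-dipolar cycloaddition of a nitrone to an alkene.

In the nitrone, C5 carries an ethyl group and a hydrogen and is doubly bonded to N1. N1 holds a formal positive charge and a methyl group, and it is singly bonded to O4, which holds a formal negative charge. In the alkene, C8 carries the ester group and a hydrogen and is doubly bonded to C6, a methylene end. Comparing the two sides of the arrow, two bonds form, C5-C8 and O4-C6. In the same drawing, C5-N1 drops to a single bond and C8-C6 drops to a single bond. The formal charges on N1 and O4 are absent from the product as drawn, and a ring of five atoms closes, made up of C5, N1, O4, C6 and C8, with the ethyl group on C5 and the ester group on C8.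

The drawing leaves open how the energy and the distances run between these two ends. Unless the sentence names something else, read every energy as electronic energy at B3LYP-D3(BJ)/def2-SVP in the gas phase and every barrier as measured from the complex of the two partners. By bond order is meant the Wiberg bond order in the IAO basis.

The atoms to watch are the two pairs that the new bonds join, C5 with C8 and O4 with C6. At 1% of the stretch of the path in which the bonds change, the electronic energy at B3LYP-D3(BJ)/def2-SVP in the gas phase is 3.2 kcal/mol above the complex of the two partners, with C5-C8 at 2.84 Å (bond order 0.05), O4-C6 at 2.50 Å (0.09).

Where on the path does the transition state lie? 53% of the stretch of the path in which the bonds change lies before the transition state. How high does it stand? The step carries a barrier of 13.0 kcal/mol above the complex of the two partners, in electronic energy at B3LYP-D3(BJ)/def2-SVP in the gas phase, and beside it stands a barrier of 15.5 kcal/mol above the complex of the two partners, in electronic energy at ωB97M-V/def2-TZVP//B3LYP-D3(BJ)/def2-SVP in the gas phase. How far have the two forming bonds come at that point? At the transition state the two forming bonds stand, on average, at 40% of their change in bond order; under 40% counts as early and over 60% as late, so it is central; the per cent of the stretch measures something else, the place on the way. The path runs in one stage.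

In the optimised transition state the reacting atoms form a ring of five atoms. Its shape is exo, the reference group being the methoxycarbonyl group on C8, and that carbonyl group is s-trans, with its oxygen on the side of its bond to C8 away from the double bond C8-C6.

Beyond the transition state the same pairs of atoms are the ones to read, C5 with C8 and O4 with C6. At 97% of the stretch of the path in which the bonds change, the electronic energy at B3LYP-D3(BJ)/def2-SVP in the gas phase is 11.4 kcal/mol below the complex of the two partners, with C5-C8 at 1.74 Å (bond order 0.85), O4-C6 at 1.50 Å (0.90).

The point at 97% of that stretch is not the path's end: its energy stands 7.1 kcal/mol above the minimum at the product end of the path. The calculation gives a reaction energy that comes to -18.5 kcal/mol between the minima at the two ends of the path, in electronic energy at B3LYP-D3(BJ)/def2-SVP in the gas phase.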